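A: The bonds to make and break stand in this drawing: `c1ccccc1C(C)(C)n1[c:2]c(N(C(=O)c2n[nH]c3c2cccc3)C[CH:5]=[CH2:8])cn1>>c1cccc2c1c(n[nH]2)C(=O)N1c2[c:2]([C@@H:5](C1)[CH2:8])n(C(c1ccccc1)(C)C)nc2`. C5-C2 forms, no bond breaks, and C8-C5 falls to a single bond.

B: That leaves C2 and C8 as the two carbons to watch. What sits on the reacting atoms?

A: C2 is a pyrazole ring carbon and carries the radical as drawn. Its neighbours are the ring nitrogen bearing the cumyl group and the ring carbon bearing the amide nitrogen. That amide nitrogen also holds the indazole carbonyl group and the methylene attached to C5. C8 is the terminal methylene, and in the product it carries the radical. The change drawn is an attack of an aryl radical on an allyl group that makes a five-membered ring.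

B: How far apart do C5 and C2 stand at the transition state?

A: The computed structure shows a C5-C2 separation of 2.24 Å at the transition state.

B: And how long is that contact in the product?

A: There the calculation finds C5-C2 of length 1.50 Å at the path's end.

B: What about the double bond across the three pictures?

A: Side by side, the calculation lists C8-C5 measuring 1.32 Å in the path's first minimum, C8-C5 measuring 1.35 Å at the transition state and C8-C5 measuring 1.49 Å at the path's end.

B: Now the energies. What is the barrier?

A: For the energies, values are gas-phase free energy (low modes after Grimme, at 298 K and 1 atm), counted from the minimum at the start of the path. OrbMol v2 (a neural network potential) gave both geometries and energies. The calculation gives this step a 5.0 kcal/mol barrier. The barrier is that of one initial conformer.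

B: And where does the product lie?

A: Computed for the same step, the answer is a -29.9 kcal/mol reaction energy, between the two end minima. The potential mimics ωB97M-V in def2-TZVPD.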